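What happens, bond by bond, when this ring meets this alkyne?

Start with the drawing: `C[c:1]1nc[cH:6][n:5][n:3]1.Fc1ccccc1C[C:9]#[CH:8]>>C[c:1]1nc[cH:6][c:9](Cc2ccccc2F)[cH:8]1.[N:5]#[N:3]`. Partner A is `C[c:1]1nc[cH:6][n:5][n:3]1`, which bears C1, N3, N5 and C6, and partner B is `[CH:8]#[C:9]Cc1ccccc1F`, which bears C8 and C9. Partner A is a six-membered ring with three nitrogens. The methyl group sits on C1, which is bonded to N3 and to the unlabelled ring nitrogen. C6 carries a hydrogen and is bonded to N5, and N3 and N5 are neighbours in the ring. In partner B, C8 is the alkyne end with its hydrogen. C9 carries the methylene group that leads to the benzene ring, whose fluorine stands next to the point of attachment.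

Now compare the two sides of the arrow. C1-C8 and C6-C9 form, while C1-N3 and N5-C6 break. N3 and N5 stay bonded to each other and leave as dinitrogen. The product ring is six-membered and holds one nitrogen. The step drawn here, read from left to right, is a Diels-Alder reaction of a triazine or pyridazine with an alkyne in which dinitrogen leaves in the same kinetic step. From the saddle point the path followed at this level leads down to the aromatic ring and dinitrogen; at the bicyclic adduct's geometry, far below the saddle point, it crosses a nearly flat shelf, falling only a little, without stopping at a minimum: on this path cycloaddition and loss of dinitrogen are one step.

That leaves several questions open. How far have the four bonds come at the saddle point? Do the two new bonds keep pace? Which partner gives electrons? How high is the climb, and where does the step end?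

Take the geometry next. The calculation locates a saddle point with a single imaginary frequency of 509i cm-1. In the ring of partner A we begin with a C1-N3 distance of 1.34 Å at the reactant end of the path and an N5-C6 distance of 1.33 Å. The saddle point itself has lengths of 2.13 Å for C1-C8 and 2.19 Å for C6-C9 and 1.39 Å for C1-N3 and 1.38 Å for N5-C6 at the transition state.

Lengths are one measure of progress, and bond orders are another. For these, by bond order is meant the Wiberg bond order in the IAO basis, by charge the IAO charge, at B3LYP-D3(BJ)/def2-SVP. Looking at the two new bonds, the bond order of C1-C8 at the transition state, 0.36, and that of C6-C9, 0.33, are about the same. C1-C8 has made 26% of its change in bond order at the transition state, and C6-C9 has made 24% of its change in bond order. Along the path C1-C8 and C6-C9 change together. And the ring bonds? C1-N3 has made 17% of its change in bond order at the transition state, and N5-C6 has made 16% of its change in bond order. Along the path C1-N3 lags behind C1-C8, and along the path N5-C6 lags behind C1-C8.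

What moves in the imaginary mode? Of the stretching of the four forming and breaking bonds in the imaginary mode, C1-C8 makes up 48%, and of the stretching of the four forming and breaking bonds in the imaginary mode, C6-C9 makes up 49%.

Where between the two ends does the saddle point lie? The four forming and breaking bonds have made 21% of their change in bond order on average at the transition state, and the transition state is early. The path runs in two stages through a single transition state, with no minimum between them.

Turn now to the electrons. Of the two possible orbital pairings, the gap from the HOMO of partner B to the LUMO of partner A at B3LYP-D3(BJ)/def2-SVP, 4.7 eV, is smaller than the gap from the HOMO of partner A to the LUMO of partner B at B3LYP-D3(BJ)/def2-SVP, 5.9 eV. At the saddle point, partner B has given up 0.05 e of charge at the transition state, and partner A has taken up 0.05 e of charge at the transition state.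

Last come the energies. Here energies are given in free energy (low modes after Grimme, 1 M) at PBE0-D3(BJ)/def2-TZVP//B3LYP-D3(BJ)/def2-SVP in the gas phase and a barrier is counted from the complex of the two partners, unless something else is named. The climb comes out as a 27.4 kcal/mol barrier above the complex of the two partners, in free energy (low modes after Grimme, 1 M) at PBE0-D3(BJ)/def2-TZVP//B3LYP-D3(BJ)/def2-SVP in the gas phase. At the end of the step stands a reaction energy that comes to -93.3 kcal/mol between the minima at the two ends of the path, in free energy (low modes after Grimme, 1 M) at PBE0-D3(BJ)/def2-TZVP//B3LYP-D3(BJ)/def2-SVP in the gas phase.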